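Two molecules meet, `CS(=O)(=O)[N:2]=[N+:9]=[N-:5]` and `C/[CH:8]=[CH:1]\CC#N`, and they can join in two ways. N2 is the nitrogen that bears the methylsulfonyl group, N5 is the open end of the azide, and N9 stands between them. On the alkene, C8 bears the methyl group and C1 bears the cyanomethyl group. The azide has two different ends and the alkene has two different carbons, so two pairings exist.

Path 1 pairs N2 with C8 and N5 with C1: `CS(=O)(=O)[N:2]=[N+:9]=[N-:5].C/[CH:8]=[CH:1]\CC#N>>CS(=O)(=O)[N:2]1[N:9]=[N:5][C@H:1](CC#N)[C@@H:8]1C`. Path 2 pairs N2 with C1 and N5 with C8: `CS(=O)(=O)[N:2]=[N+:9]=[N-:5].C/[CH:8]=[CH:1]\CC#N>>CS(=O)(=O)[N:2]1[N:9]=[N:5][C@H:8](C)[C@@H:1]1CC#N`. The products are `C[C@H:8]1[C@@H:1](CC#N)[N:5]=[N:9][N:2]1S(C)(=O)=O` on path 1 and `C[C@H:8]1[N:5]=[N:9][N:2](S(C)(=O)=O)[C@H:1]1CC#N` on path 2. Each holds a ring of five atoms: N2, N9, N5, C1 and C8. On both paths two bonds form, C1-C8 drops to a single bond and N2-N9 drops to a single bond. The methylsulfonyl group and the cyano group are drawn unchanged on either side of the arrow, and every atom of the two molecules stays in the product.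

The open questions are these. How far have the new bonds come at each transition state? How high is each barrier? And what, if anything, sets the two paths apart?

Take path 1. Its reacting atoms form a ring of five atoms at the transition state, and the two new contacts close that ring. What distances do N2-C8 and N5-C1 have there? N2-C8 at the transition state of path 1, 2.18 Å, is longer than N5-C1, 2.12 Å. Distance is one gauge of a forming bond and the change in bond order is another; bond orders are Wiberg bond orders in the IAO basis, at B3LYP-D3(BJ)/def2-SVP. N2-C8 stands at 31% of its change in bond order at the transition state of path 1, and N5-C1 stands at 38% of its change in bond order.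

Path 2 builds its ring of five atoms from the other pairing, with N2 bound for C1 and N5 bound for C8. What are the distances here? N5-C8 at the transition state of path 2, 2.12 Å, is shorter than N2-C1, 2.17 Å. On the bond-order gauge, N2-C1 stands at 30% of its change in bond order at the transition state of path 2, and N5-C8 stands at 38% of its change in bond order.

Where does each saddle point stand on its path as a whole? The transition state is early in both paths.

Now the height of each saddle point. Both paths leave from the same two molecules, and their barriers can be read side by side. The setting, unless another is named: electronic energy, ωB97M-V/def2-TZVP//B3LYP-D3(BJ)/def2-SVP, the gas phase, with a barrier measured from the separated molecules. Set next to each other, the barrier in electronic energy above the separated molecules at ωB97M-V/def2-TZVP//B3LYP-D3(BJ)/def2-SVP in the gas phase on path 2, 17.5 kcal/mol, and that on path 1, 17.2 kcal/mol, are about the same. Stated as a gap, the barrier in electronic energy above the separated molecules at ωB97M-V/def2-TZVP//B3LYP-D3(BJ)/def2-SVP in the gas phase of path 1 and that of path 2 lie 0.3 kcal/mol apart, which counts as about the same. On these two barriers, path 1 and path 2 lie too close to name a winner.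

The ends of the two paths come next. The drawn products differ in which carbon is bonded to N2. What does that difference come to in energy? The reaction energy in electronic energy between the separate, relaxed molecules of the two sides at ωB97M-V/def2-TZVP//B3LYP-D3(BJ)/def2-SVP in the gas phase on path 2, -31.6 kcal/mol, and that on path 1, -31.6 kcal/mol, are about the same.

One further question remains: what do the barriers come to with the functional that supplied the geometries? The barrier in electronic energy above the separated molecules at B3LYP-D3(BJ)/def2-SVP in the gas phase on path 2, 8.9 kcal/mol, and that on path 1, 9.3 kcal/mol, are about the same.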